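`CC[c:1]1c[cH:10][cH:11][cH:4][c:3]1[O:5][CH2:12][CH:6]=[CH2:9]>>CC[C:1]1=C[CH:10]=[CH:11][C@H:4]([CH2:9][CH:6]=[CH2:12])[C:3]1=[O:5]`

`FC(F)(F)[c:1]1c[cH:10][cH:11][cH:4][c:3]1[O:5][CH2:12][CH:6]=[CH2:9]>>FC(F)(F)[C:1]1=C[CH:10]=[CH:11][C@@H:4]([CH2:9][CH:6]=[CH2:12])[C:3]1=[O:5]`

The pair shown is made of two reactions of a single class: from left to right as drawn, a Claisen-type [3,3]-sigmatropic rearrangement of an allyl vinyl or allyl aryl ether, sulfide or amine each time.

The two reactions differ in one group: the ethyl member carries an ethyl group where the trifluoromethyl member carries a trifluoromethyl group. On the left-hand side of each reaction stands an allyl ether of a phenol: a benzene ring with O5 on C3, and on O5 the allyl chain of C12, C6 and C9, its double bond between C6 and C9. On the right-hand side stands a six-membered ring ketone with the chain bound to C4 through C9. For both members, C4-C9 is the new bond and O5-C12 is lost. C3-O5 rises to a double bond, and this is the ketone. In the chain, C12-C6 rises to a double bond and C6-C9 drops to a single bond. In the ring, C4-C3, C4-C11 and C3-C1 each drop to a single bond, and C11-C10 rises to a double bond. The changed group sits on C1 on both sides. C1 is one end of C3-C1, so the group stands on an atom with a ring bond that changes, next to C3 and two bonds from both O5 and C4.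

The four numbers rest on the structures optimised at B3LYP-D3(BJ)/def2-SVP; a reaction energy is, for both members, the difference between the reactant and the product, each at its lowest located minimum, left-hand side subtracted from right-hand side; neither the kind of energy nor the medium changes: each number is an electronic reaction energy in the gas phase; lower means further towards the negative; at 1.0 kcal/mol or less apart, two reaction energies are too close to call.

At B3LYP/def2-SVP the ethyl member shows a reaction energy of 11.1 kcal/mol, the trifluoromethyl member one of 11.9 kcal/mol: a difference of 0.8 kcal/mol, too close to call.

At B3LYP-D3(BJ)/def2-SVP, 9.5 kcal/mol is computed as the reaction energy of the ethyl member, 12.1 kcal/mol as that of the trifluoromethyl member, so that the ethyl member lies 2.6 kcal/mol lower.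

The difference, the trifluoromethyl member's reaction energy less the ethyl member's, is what a formal exchange would cost or give: the trifluoromethyl member's reaction forwards together with the ethyl member's backwards.

As the level changes, the ethyl member's reaction energy shifts by -1.6 kcal/mol, the trifluoromethyl member's by +0.2 kcal/mol; the difference between the two changes by 1.8 kcal/mol, from +0.8 kcal/mol to +2.6 kcal/mol.

For this class the count runs over 1,479 pairs, which draw on 1,517 reactions: one reaction energy shifts by 1.5 kcal/mol and a pair's difference by 0.7 kcal/mol (median sizes); in eight pairs out of ten the difference changes by 1.5 kcal/mol at most; ranking is possible at B3LYP/def2-SVP for 1,088 pairs: at B3LYP-D3(BJ)/def2-SVP the ranking comes out the same in 931, opposite in 5, too close to call in 152; this pair was itself counted.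

For a pair of the class that was not counted, take the difference as it stands at B3LYP/def2-SVP and use that value at B3LYP-D3(BJ)/def2-SVP: eight pairs out of ten stay within 1.5 kcal/mol; of the 1,088 ranked pairs the ranking survives in 931; for a single reaction energy the median shift is 1.5 kcal/mol, two times the difference's 0.7 kcal/mol or more; what is measured is the change of level, not the error of either level.

For this pair the rule is off by 1.8 kcal/mol, a miss outside the 1.5 kcal/mol that covers eight pairs in ten; no ranking can be given at B3LYP/def2-SVP; at B3LYP-D3(BJ)/def2-SVP the ethyl member is the lower.

How often such an estimate holds was counted on some computed cases of the class; for further cases it may hold less often.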